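The reactant `CC12[CH:5]=[CH:4][C:1](C)(O1)[C:8](=O)C2` is a bicyclic ketone in which an ether oxygen bridges two carbons that each carry a methyl group. One of these bridgeheads is C1. It is bonded to the carbonyl carbon C8, to the bridging oxygen, to its methyl group and to the alkene carbon C4. The alkene C4-C5 ends at the other bridgehead, which is joined through a methylene group to C8. In the product `C[C:1]1=[CH:4][CH:5]2[C:8](=O)CC2(C)O1` the carbonyl carbon has moved: C1-C8 breaks and C8-C5 forms, while C1-C4 rises to a double bond and C4-C5 drops to a single bond. As drawn, the product holds a four-membered ring made of the carbonyl carbon, the methylene carbon, the methyl-bearing bridgehead and C5, and the oxygen now sits on a double-bonded carbon.

The forecaster reasoned that the fragment left at C1 would be stabilised by the oxygen and by delocalisation over C1, C4 and C5. It reasoned that the departing acyl carbon would be stabilised by its carbonyl group, so that bond breaking should come before bond making. The forecaster thought that exchanging the bicyclic ketone for a cyclobutanone would make the step endothermic, so that the transition state should lie late. The forecaster argued that a thermal shift of this kind would lack a good concerted route, so that the path should run in two stages around one transition state. The forecaster judged that a shift of this homolytic type would be costly, and its number for the barrier was guessed from that reasoning.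

Two conventions are needed for the walk along the path: by bond order is meant the Wiberg bond order in the IAO basis, and what follows is electronic energy at B3LYP-D3(BJ)/def2-SVP in the gas phase wherever nothing else is named, with each barrier counted from the minimum at the reactant end of the path. The thing to watch on the way up is the carbonyl carbon C8 and its two distances, to C1 and to C5. In the computed path, at 26% of the stretch of the path in which the bonds change the electronic energy at B3LYP-D3(BJ)/def2-SVP in the gas phase is 32.3 kcal/mol above the minimum at the reactant end of the path, with C8-C5 at 2.44 Å (bond order 0.11), C1-C8 at 1.99 Å (0.59). Where on this stretch does the top lie? In the calculation, the transition state comes at 57% of the stretch of the path in which the bonds change. The height there is a barrier of 52.7 kcal/mol in electronic energy above the minimum at the reactant end of the path at B3LYP-D3(BJ)/def2-SVP in the gas phase. A single-point energy on the same geometries yields a barrier of 59.3 kcal/mol in electronic energy above the minimum at the reactant end of the path at ωB97M-V/def2-TZVP//B3LYP-D3(BJ)/def2-SVP in the gas phase. On the height, the blind forecast of 45.0 kcal/mol for the barrier in electronic energy above the minimum at the reactant end of the path at B3LYP-D3(BJ)/def2-SVP in the gas phase was 7.7 kcal/mol too low. Beyond the top the same two distances are the ones to look at again, now on the product side: at 75% of the stretch of the path in which the bonds change the electronic energy at B3LYP-D3(BJ)/def2-SVP in the gas phase is 42.3 kcal/mol above the minimum at the reactant end of the path, with C8-C5 at 1.89 Å (bond order 0.63), C1-C8 at 2.48 Å (0.11). How do the two bonds share the path? C1-C8 reaches half of its change at 38% of the stretch of the path in which the bonds change, whereas C8-C5 reaches half of its change at 65% of that stretch. Concerning the sequence, the blind forecast that C1-C8 would change before C8-C5 along the path holds: along the path C1-C8 changes before C8-C5. The forecast that the transition state would be late does not hold: judged by how far the bond changes have come, the transition state is central. As to the form of the path, the forecast that the path would run in two stages does not hold: the path has a single stage.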